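Question: which bonds change in the step below, and between which labelled atoms?

In `C[Si](C)(C)[C:1]1=[CH:8][C@H:6]2[CH:5]=[CH:3][C@@H:7]1[CH2:11][CH2:4]2>>C[Si](C)(C)[c:1]1[cH:8][cH:6][cH:5][cH:3][cH:7]1.[CH2:11]=[CH2:4]`, a trimethylsilyl group sits on C1, which is bonded to the bridgehead carbon C7 and doubly bonded to C8; C8 is bonded to the second bridgehead carbon, C6. As drawn, from left to right, this step is a retro-Diels-Alder loss of an alkene from a bicyclooctadiene to an arene.

Each bridgehead carbon carries one hydrogen. Three two-carbon bridges join C6 and C7: C8 and C1 with their double bond, C5 and C3 with a second double bond, and the saturated pair C4 and C11, both methylene carbons. Two bonds break: C6-C4 and C7-C11. The saturated bridge leaves as ethylene, and C11-C4 rises to a double bond. The six carbons C1, C8, C6, C5, C3 and C7 make up the benzene ring of the product. C6-C8, C6-C5, C1-C7 and C7-C3, drawn single in the reactant, gain double-bond character, while C8-C1 and C3-C5, drawn double there, become ring bonds of the benzene ring.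

All barriers rest on electronic energies from B3LYP-D3(BJ)/def2-SVP; barriers are heights above the reactant at its lowest located minimum; the geometries are those optimised in the gas phase, and a solvent model enters by single-point energies on them. From the gas phase to a conductor-like polarizable continuum model of acetonitrile this step's barrier goes from 29.7 kcal/mol to 29.1 kcal/mol, and the shift is -0.6 kcal/mol. Taking the 158 counted steps of the class together, the shifts centre on a median of -0.7 kcal/mol, with eight of ten inside -1.2 kcal/mol to -0.1 kcal/mol; this step, itself counted, lies within that span. Turning to a further step of this class, its barrier in the gas phase less 0.7 kcal/mol stands for the one in the conductor-like model of acetonitrile, in most cases within 0.6 kcal/mol (so far does the span reach from its median); the margin tells how well the one medium's barrier can stand in for the other's, nothing on the continuum model's accuracy; with 0.6 kcal/mol of margin on 0.7 kcal/mol, eight cases of ten share the sign of the shift, while its size runs from -1.2 kcal/mol to -0.1 kcal/mol. Carried out on this step, the rule gives 29.7 kcal/mol less 0.7 kcal/mol, that is 29.0 kcal/mol; in the conductor-like model of acetonitrile the calculation finds 29.1 kcal/mol, and that leaves 0.1 kcal/mol, inside the margin; without the 0.7 kcal/mol of the rule the gap is 0.6 kcal/mol.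

How often such an estimate holds was counted on some computed cases of the class; for further cases it may hold less often.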